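The first molecule, `[CH2-:5]/[N+:6](C)=[CH:8]/C#N`, has a positively charged nitrogen N6 that bears a methyl group. On one side of N6 stands the methylene end C5 with the formal negative charge, on the other C8, which carries the cyano group. The second molecule, `C[C:2]#[C:3]CO`, is an alkyne with a methyl group on C2 and a hydroxymethyl group on C3.

What must happen? C5-C2 forms and C8-C3 forms in the same step, C3-C2 drops to a double bond, and N6-C8 drops to a single bond. The product `CC1=C(CO)[C@H](C#N)N(C)C1` is a five-membered ring.

How high should the climb be? The forecaster reasoned that a dipole of this kind has closely spaced frontier orbitals, so that even an alkyne without an activating group should react readily. It thought that the cyano group would make the dipole somewhat electrophilic, which should pair reasonably with the dialkyl alkyne. The forecaster expected the two alkyne substituents and the bending of the linear alkyne to add something to the barrier.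

How much energy should be set free? The forecaster argued that two pi bonds would be traded for two carbon-carbon sigma bonds, and that the charged dipole should start out high in energy. It expected a comfortable ring with an alkyl-substituted double bond.

A convention comes before any value: energies are given in electronic energy at ωB97M-V/def2-TZVP//B3LYP-D3(BJ)/def2-SVP in the gas phase, unless something else is named, and a barrier is counted from the separated molecules. The saddle point then stands for a 3.2 kcal/mol barrier in electronic energy above the separated molecules at ωB97M-V/def2-TZVP//B3LYP-D3(BJ)/def2-SVP in the gas phase. The blind forecast of 14.0 kcal/mol for the barrier in electronic energy above the separated molecules at ωB97M-V/def2-TZVP//B3LYP-D3(BJ)/def2-SVP in the gas phase lies 10.8 kcal/mol over the calculated value.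

Now the two sides of the step. The blind forecast of -68.0 kcal/mol for the reaction energy in electronic energy between the separate, relaxed molecules of the two sides at ωB97M-V/def2-TZVP//B3LYP-D3(BJ)/def2-SVP in the gas phase lies 10.1 kcal/mol over the calculated value.

What does the kind of energy do to this barrier? With the vibrational ground level included, going from electronic energy to electronic energy with zero-point energy at B3LYP-D3(BJ)/def2-SVP in the gas phase raises the barrier, counted from the separated molecules, by 1.4 kcal/mol. For the thermal step, going from electronic energy to enthalpy at B3LYP-D3(BJ)/def2-SVP in the gas phase moves the barrier, counted from the separated molecules, by 0.9 kcal/mol, which counts as about the same. The harmonic treatment leads to an 18.3 kcal/mol barrier in free energy (harmonic, 1 atm) above the separated molecules at ωB97M-V/def2-TZVP//B3LYP-D3(BJ)/def2-SVP in the gas phase.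

The treatment of low modes after Grimme places each vibration's entropy between that of a harmonic oscillator and that of a free rotor, closer to the rotor the softer the vibration, while zero-point energy and enthalpy stay harmonic. With it the same saddle point has an 18.2 kcal/mol barrier in free energy (low modes after Grimme, 1 atm) above the separated molecules at ωB97M-V/def2-TZVP//B3LYP-D3(BJ)/def2-SVP in the gas phase. Changing the standard state yields a 16.3 kcal/mol barrier in free energy (low modes after Grimme, 1 M) above the separated molecules at ωB97M-V/def2-TZVP//B3LYP-D3(BJ)/def2-SVP in the gas phase.

From where else can one count? The two partners form a complex, and from it the calculation finds an 8.2 kcal/mol barrier in electronic energy above the complex of the two partners at ωB97M-V/def2-TZVP//B3LYP-D3(BJ)/def2-SVP in the gas phase.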